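A: Start with the drawn reactant, `C[c:2]1[c:1](O)[n:7][nH][c:3]1O`, a five-membered ring with two adjacent nitrogens. C1 and C3 each carry a hydroxyl group, C2 between them carries the methyl group, N7 has no hydrogen, and the other nitrogen does.

B: And the product?

A: `CC1=C(O)N2N[C@@]12O`. The labelled reaction is `C[c:2]1[c:1](O)[n:7][nH][c:3]1O>>C[C:2]1=[C:1](O)[N:7]2N[C@:3]21O`. C3-N7 forms across the ring. C3 and N7 are both joined to the nitrogen that bears hydrogen, so a ring of three atoms closes, fused to a ring of four atoms made of C3, C2, C1 and N7.

B: What would one make of that from the drawings alone?

A: The forecaster reasoned that the whole cost would be the loss of the ring's delocalization plus the building of two small fused rings. It thought that the hydroxyl groups should stabilize the reactant by donating into the ring, and that the hydroxyl on C3 would be of little use in the product. The forecaster held that the methyl group would be a spectator. The barrier was therefore expected to be high.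

B: And the position of the saddle point?

A: The forecaster judged that the product should lie well above the reactant, and that the new bond would have to be largely in place at the top. It thought that the motion would be a single closure with no plateau.

B: Then walk along the path. Conventions please.

A: For the energies, unless something else is named, an energy here is an electronic energy at B3LYP-D3(BJ)/def2-SVP in the gas phase, and a barrier is counted from the minimum at the reactant end of the path. For the bonding, the bond orders are of Wiberg's kind, in the IAO basis and the charges are IAO charges.

B: Where do C3 and N7 stand at the start of the stretch?

A: The calculation gives this much: at 6% of the stretch of the path in which the bonds change the electronic energy at B3LYP-D3(BJ)/def2-SVP in the gas phase is 88.4 kcal/mol above the minimum at the reactant end of the path, with C3-N7 at 1.96 Å (bond order 0.21).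

B: Where does the top lie from there?

A: In the calculation, the transition state comes at 33% of the stretch of the path in which the bonds change. On that question, the blind forecast that the transition state would be late does not hold: judged by how far the bond changes have come, the transition state is central.

B: How high is it?

A: The calculation gives a barrier of 92.5 kcal/mol in electronic energy above the minimum at the reactant end of the path at B3LYP-D3(BJ)/def2-SVP in the gas phase. On the same geometry the calculation gives a barrier of 87.0 kcal/mol in electronic energy above the minimum at the reactant end of the path at ωB97M-V/def2-TZVP//B3LYP-D3(BJ)/def2-SVP in the gas phase.

B: Against what was said beforehand?

A: On the height, the blind forecast of 68.0 kcal/mol for the barrier in electronic energy above the minimum at the reactant end of the path at B3LYP-D3(BJ)/def2-SVP in the gas phase came out 24.5 kcal/mol too low.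

B: Now look at the new bond at the far end of the stretch.

A: By the calculation, at 97% of the stretch of the path in which the bonds change the electronic energy at B3LYP-D3(BJ)/def2-SVP in the gas phase is 82.7 kcal/mol above the minimum at the reactant end of the path, with C3-N7 at 1.50 Å (bond order 0.85).

B: Is there any break in the course between those ends?

A: On the course of the path, the blind forecast that the path would run in one stage holds: the path runs in one stage.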